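In `C[C@@H:4]1[CH:1]=[C:3](c2ccc(F)cc2)[CH2:7][N:9]=[N:8]1>>C/[CH:4]=[CH:1]/[C:3](c1ccc(F)cc1)=[CH2:7].[N:9]#[N:8]`, the bonds that have to be broken are C4-N8 and C7-N9, and every bond of the products joins atoms already bonded to each other in the reactant. As drawn, from left to right, this step is a retro-Diels-Alder loss of dinitrogen from a 3,6-dihydropyridazine to a diene.

The reactant `C[C@@H:4]1[CH:1]=[C:3](c2ccc(F)cc2)[CH2:7][N:9]=[N:8]1` is a six-membered ring of four carbons and two nitrogens, and its atoms run in the sequence C4, C1, C3, C7, N9, N8 and back to C4. Two double bonds stand in this ring as drawn: C1-C3 between two carbons and N9-N8 between the two nitrogens. The products are the diene `C=C(/C=C/C)c1ccc(F)cc1` and dinitrogen `N#N`.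

Both ring bonds to nitrogen are lost in the same step. C4-N8 breaks at one end of the nitrogen pair and C7-N9 breaks at the other, and this releases N9 and N8 as a separate molecule. N9-N8 rises to a triple bond. The four carbons left behind make an open chain, C4, C1, C3, C7. In that chain, C4-C1 rises to a double bond, C3-C7 rises to a double bond, and C1-C3 drops to a single bond.

The reacting carbons differ in what they carry. C4, bonded to N8, bears a methyl group and one hydrogen, and it is the stereocentre of the reactant. C7, bonded to N9, is a methylene carbon with two hydrogens. C1, next to C4, bears one hydrogen. C3, next to C7, bears a para-fluorophenyl group, which is attached directly to this ring carbon.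

All of these groups stay where they are in the diene. The methyl group remains on C4, which is trigonal in the product and has ceased to be a stereocentre, and the C4-C1 double bond is drawn trans. The para-fluorophenyl group stands on C3, an inner carbon of the diene, and C7 is its unsubstituted methylene end.

A bond's progress is the share made of its change in Wiberg bond order from end to end of the path; the energies, electronic, in the gas phase, at B3LYP-D3(BJ)/def2-SVP, count from the minimum at the reactant end of the path. This step's barrier is 9.1 kcal/mol and its reaction energy -31.2 kcal/mol. The saddle point has C4-N8 at 1.89 Å (bond order 0.54) and C7-N9 at 1.77 Å (bond order 0.63). 38%: so far, on the mean, the two breaking bonds have come at the saddle point; over 274 steps of the class, computed alike, the median is 38%, and the middle eight tenths run from 35% to 41%: this step lies inside that span. These steps split at their median reaction energy, -31.5 kcal/mol: the more downhill half has its saddle points at a median of 38%, the other half at 39%: within a point of each other: in this class the two halves do not part; this step is of the less downhill half. Taken class by class, 87 classes computed alike: the classes' saddle points lie at a median of 27% in the third with the most downhill median reaction energies (-107.9 kcal/mol to -31.5 kcal/mol), 39% in the middle third, 51% in the third at the uphill end (-9.5 kcal/mol to +39.7 kcal/mol); this step's class, at -31.5 kcal/mol, belongs to the first third; for related steps textbooks know this direction, the more downhill the earlier the saddle point, as the Hammond postulate. On a next step of this step's class allow for 3 points to either side of the class's median: eight of ten or more of its steps lie within that.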